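What does the drawing alone give? The methoxy member is `C=C/[CH:9]=[N+:3](\C)[CH2-:6].CO[C:8]#[CH:5]>>C=C[C@@H:9]1[N:3](C)[CH2:6][C:8](OC)=[CH:5]1`, and the cyclopropyl member is `C=C/[CH:9]=[N+:3](\C)[CH2-:6].C1CC1[C:8]#[CH:5]>>C=C[C@@H:9]1[N:3](C)[CH2:6][C:8](C2CC2)=[CH:5]1`. The partner `C=C/[CH:9]=[N+:3](/[CH2-:6])C` is the same in both: a vinyl group sits on C9, a methyl group sits on N3, and C6 is a plain methylene end. The alkyne is `[CH:5]#[C:8]OC` in one member and `[CH:5]#[C:8]C1CC1` in the other. The triple bond joins C8 to C5, and C5 bears a hydrogen. The one thing changed is the group on C8, methoxy or cyclopropyl. That group therefore sits directly on a reacting atom. C6-C8 forms at that atom and C9-C5 forms at its neighbour, so a ring of five atoms closes.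

What should that change do to the barrier? The forecaster reasoned that the ylide would be electron rich. It reasoned that the ylide would give electrons from its filled orbital into the empty orbital of the alkyne. The forecaster argued that any group pushing density into the triple bond should raise the barrier. It judged methoxy a strong donor that would lift the empty orbital of the alkyne. It judged cyclopropyl a much weaker donor. The forecaster concluded that the cyclopropyl alkyne should be the better partner. It expected the cyclopropyl member to have the lower barrier and it put a figure on the gap.

Unless the sentence names something else, read every energy as electronic energy at ωB97M-V/def2-TZVP on geometries from B3LYP-D3(BJ)/def2-SVP in the gas phase and every barrier as measured from the separated molecules. Now the order of the two members. The blind forecast that the cyclopropyl member would have the lower barrier does not hold: the barrier in electronic energy above the separated molecules at ωB97M-V/def2-TZVP//B3LYP-D3(BJ)/def2-SVP in the gas phase for the cyclopropyl member, 1.4 kcal/mol, is higher than that for the methoxy member, -0.5 kcal/mol. The blind forecast of 2.5 kcal/mol for the gap by which the cyclopropyl member would lie below the other, both barriers taken in electronic energy above the separated molecules at ωB97M-V/def2-TZVP//B3LYP-D3(BJ)/def2-SVP in the gas phase, came out 4.4 kcal/mol too large. Set side by side, the barrier in electronic energy above the separated molecules at ωB97M-V/def2-TZVP//B3LYP-D3(BJ)/def2-SVP in the gas phase of the cyclopropyl member lies 1.9 kcal/mol above that of the methoxy member.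

What has to be known next is what stands at each transition state. The group sits on C8, and the bond that ends there is C6-C8. C6-C8 at the transition state of the methoxy member, 2.38 Å, and that bond at the transition state of the cyclopropyl member, 2.40 Å, are about the same. The next bond to ask about is C9-C5, which ends at C5, the neighbour of C8. C9-C5 at the transition state of the cyclopropyl member, 2.44 Å, is shorter than that bond at the transition state of the methoxy member, 2.68 Å. A sceptic also compares the two forming bonds within one structure. C9-C5 at the transition state of the methoxy member, 2.68 Å, is longer than C6-C8, 2.38 Å. Then C9-C5 at the transition state of the cyclopropyl member, 2.44 Å, is longer than C6-C8, 2.40 Å.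

A distance leaves open how much bonding is there. By bond order is meant the Wiberg bond order in the IAO basis, at B3LYP-D3(BJ)/def2-SVP. How far have the forming bonds come on that measure? The mean share of their change in bond order that the two forming bonds have made at the transition state of the cyclopropyl member, 22%, is larger than that at the transition state of the methoxy member, 16%. Where do the two structures stand on the path? The transition state is early in both members. Which bond is further along in the cyclopropyl structure? C6-C8 and C9-C5 are about equally far along at the transition state of the cyclopropyl member. How evenly do the two bonds change? The synchronicity at the transition state of the methoxy member, 0.80, is smaller than that at the transition state of the cyclopropyl member, 0.95.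

Where does the step end? The reaction energy in electronic energy between the separate, relaxed molecules of the two sides at ωB97M-V/def2-TZVP//B3LYP-D3(BJ)/def2-SVP in the gas phase for the methoxy member, -94.4 kcal/mol, is lower than that for the cyclopropyl member, -82.8 kcal/mol. One more reading of the barriers is on hand. The barrier in electronic energy above the separated molecules at B3LYP-D3(BJ)/def2-SVP in the gas phase for the cyclopropyl member, -0.2 kcal/mol, is higher than that for the methoxy member, -2.1 kcal/mol.

Does the C9-C5 distance go along with the barrier here?

In this pair the lower barrier in electronic energy above the separated molecules at ωB97M-V/def2-TZVP//B3LYP-D3(BJ)/def2-SVP in the gas phase goes with the longer C9-C5 distance at the transition state.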